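Student: When these two molecules join into a ring, how do I follow what the atoms do from one end of the path to the other?

Tutor: Begin with the drawings, and read which groups stand on the reacting atoms. One partner is `C=CC[N+:5](=[CH2:2])[O-:7]`. Its nitrogen N5 carries a formal positive charge and holds three things: an allyl group, a double bond to the methylene carbon C2, and the oxygen O7, which carries the formal negative charge. The other partner is `C/[CH:6]=[CH:4]/[N+](=O)[O-]`. It has a carbon-carbon double bond between C6 and C4; a methyl group stands on C6 and a nitro group on C4, and the two lie trans across the double bond. The allyl double bond of the nitrogen partner is drawn unchanged on both sides of the arrow, and it takes no part.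

Now the product, `C=CC[N:5]1[CH2:2][C@H:6](C)[C@@H:4]([N+](=O)[O-])[O:7]1`. It holds a ring of five atoms, running from N5 to C2, C6, C4, O7 and again to N5. Two bonds form: C2-C6 is a new bond between the methylene carbon and the carbon with the methyl group, and O7-C4 is a new bond between the oxygen and the carbon with the nitro group. In the drawings C2-N5 drops to a single bond, and C6-C4 drops to a single bond as well. At the transition state the reacting atoms form a ring of five atoms, and its shape is exo.

That leaves questions which the drawings cannot settle. How long are the two new bonds at the start and at the end of the stretch in which the bonds change? Do they close side by side or one after the other? How high is the barrier?

Two conventions come before any number. For the words on bonds, by bond order is meant the Wiberg bond order in the IAO basis, by charge the IAO charge. For the energies, the level is B3LYP-D3(BJ)/def2-SVP in the gas phase and the energies are given in electronic energy, unless something else is named; a barrier is counted from the complex of the two partners.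

Look at the reactant end, and keep your eye on the two gaps, carbon to carbon and oxygen to carbon. In the calculation, 2% into the stretch of the path in which the bonds change, the electronic energy at B3LYP-D3(BJ)/def2-SVP in the gas phase stands at 3.4 kcal/mol above the complex of the two partners; C2-C6 is 2.58 Å long (bond order 0.09), O7-C4 is 2.50 Å long (0.07).

Next ask about the sequence of the two closures. As for that, along the path O7-C4 lags behind C2-C6.

Then comes the top of the path. How high does it stand? The computed path has an 11.0 kcal/mol barrier in electronic energy above the complex of the two partners at B3LYP-D3(BJ)/def2-SVP in the gas phase. On the same geometries, a second level gives a 14.6 kcal/mol barrier in electronic energy above the complex of the two partners at ωB97M-V/def2-TZVP//B3LYP-D3(BJ)/def2-SVP in the gas phase.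

Finally go to the product end and look at the same two distances again, now as bonds of the ring, and at where the energy stands. There, 99% into the stretch of the path in which the bonds change, the electronic energy at B3LYP-D3(BJ)/def2-SVP in the gas phase stands at 17.7 kcal/mol below the complex of the two partners; C2-C6 is 1.55 Å long (bond order 0.96), O7-C4 is 1.46 Å long (0.95).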